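`C1CCN(/[CH:5]=[CH:6]/[O:8][CH2:2][CH:7]=[CH2:9])C1`

Start with the ring of atoms in which the bonds change. At the saddle point the reacting atoms C5, C6, O8, C2, C7 and C9 form a ring of six atoms, and its shape is a boat. You can trace it in the labelled reaction: `C1CCN(/[CH:5]=[CH:6]/[O:8][CH2:2][CH:7]=[CH2:9])C1>>C1CCN([C@@H:5]([CH2:9][CH:7]=[CH2:2])[CH:6]=[O:8])C1`.

What happens around that ring? Read the reactant `C1CCN(/[CH:5]=[CH:6]/[O:8][CH2:2][CH:7]=[CH2:9])C1` atom by atom. C5 bears the pyrrolidine nitrogen and is doubly bonded to C6. C6 is joined to O8, and O8 to the allyl group through C2. The end carbon of the allyl group is C9. In this step C5-C9 forms and O8-C2 breaks. C6-O8 rises to a double bond, which makes the aldehyde of the product. C2-C7 rises to a double bond as well. C5-C6 drops to a single bond, and C7-C9 drops to a single bond. The product is `[CH2:2]=[CH:7][CH2:9][C@@H:5]([CH:6]=[O:8])N1CCCC1`, with the nitrogen still on C5.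

Where do the geometries come from? The saddle point and the minima on both sides were optimised at B3LYP-D3(BJ)/def2-SVP, and each further level is a single point on those structures. You need the convention now: what follows is electronic energy at B3LYP-D3(BJ)/def2-SVP in the gas phase wherever nothing else is named, with each barrier counted from the reactant at its lowest located minimum.

How much does the barrier differ when you go to another level? Which way does each change go? Take the levels one name at a time. To begin, in electronic energy in the gas phase, the change from B3LYP-D3(BJ)/def2-SVP to B3LYP/6-31G(d)//B3LYP-D3(BJ)/def2-SVP raises the barrier, counted from the reactant at its lowest located minimum, by 1.3 kcal/mol. With the dispersion term kept, in electronic energy in the gas phase, the change from B3LYP-D3(BJ)/def2-SVP to B3LYP-D3(BJ)/6-31G(d)//B3LYP-D3(BJ)/def2-SVP lowers the barrier, counted from the reactant at its lowest located minimum, by 1.1 kcal/mol. For the triple-zeta set, in electronic energy in the gas phase, the change from B3LYP-D3(BJ)/def2-SVP to B3LYP-D3(BJ)/def2-TZVP//B3LYP-D3(BJ)/def2-SVP lowers the barrier, counted from the reactant at its lowest located minimum, by 2.2 kcal/mol.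

Now the other family of names. Here in electronic energy in the gas phase, the change from B3LYP-D3(BJ)/def2-SVP to ωB97X-D/6-311+G(d,p)//B3LYP-D3(BJ)/def2-SVP raises the barrier, counted from the reactant at its lowest located minimum, by 6.1 kcal/mol. Finally, in electronic energy in the gas phase, the change from B3LYP-D3(BJ)/def2-SVP to ωB97X-D/def2-TZVP//B3LYP-D3(BJ)/def2-SVP raises the barrier, counted from the reactant at its lowest located minimum, by 7.2 kcal/mol.

And how high is the barrier itself at each level? Keep the same order in your notes as you read the values: with the saddle point and the minima on both sides kept as optimised at B3LYP-D3(BJ)/def2-SVP, the barrier in electronic energy above the reactant at its lowest located minimum in the gas phase comes to 23.4 kcal/mol at B3LYP-D3(BJ)/def2-SVP, 24.7 kcal/mol at B3LYP/6-31G(d), 22.4 kcal/mol at B3LYP-D3(BJ)/6-31G(d), 21.3 kcal/mol at B3LYP-D3(BJ)/def2-TZVP, 29.6 kcal/mol at ωB97X-D/6-311+G(d,p) and 30.7 kcal/mol at ωB97X-D/def2-TZVP.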